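`CC[C:2](=[O:4])/[CH:5]=[C:3](/C)[O:7][C:6](=O)c1ccco1`

How far does the barrier of this acyl shift from one oxygen to the other depend on its surroundings?

Take the groups around the reacting atoms one at a time, reading them off the drawing. C2 bears an ethyl group and a double bond to O4, which makes it a ketone carbonyl carbon. C3 bears a methyl group and O7, and a double bond joins it to C5, which carries one hydrogen. O7 is an ester oxygen: it is bonded to C6, the carbonyl carbon of an acyl group whose other neighbour is a furan ring. Across the double bond, O7 and C2 stand on the same side. Here is the whole reaction with these labels: `CC[C:2](=[O:4])/[CH:5]=[C:3](/C)[O:7][C:6](=O)c1ccco1>>CC/[C:2]([O:4][C:6](=O)c1ccco1)=[CH:5]/[C:3](C)=[O:7]`.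

Now compare the two sides atom by atom. On the right, C6 no longer sits on O7: O4-C6 forms and O7-C6 breaks. Those are the two bonds made and lost, and the acyl group with its furan ring comes through unchanged, so one acyl group passes from one oxygen to the other within the same molecule.

The chain between the two oxygens changes as well. O4-C2 drops to a single bond and C2-C5 rises to a double bond. C5-C3 drops to a single bond and C3-O7 rises to a double bond. Read along the chain from O4 to O7, the double bonds have changed places in the same step. In the product, O4 and C3 stand on the same side of the double bond. The product is the same kind of molecule as the reactant with its two ends exchanged: the ketone carbonyl now stands on the carbon with the methyl group, and the ester oxygen on the carbon with the ethyl group.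

No structure was relaxed in a solvent: each number there rests on single points at the gas-phase geometries and is set against the gas phase; energies are electronic, at B3LYP-D3(BJ)/def2-SVP, the barrier counted from the minimum at the reactant end of the path; 0.5 kcal/mol or less counts as about the same. The calculation gives this acyl transfer a barrier of 15.3 kcal/mol in the gas phase. In acetonitrile the conductor-like model raises the barrier by 0.4 kcal/mol and SMD leaves it unchanged to the tenth of a kcal/mol: both count as about the same as in the gas phase. In toluene the conductor-like model raises the barrier by 0.2 kcal/mol and SMD lowers it by 0.1 kcal/mol: both count as about the same as in the gas phase. Between the two solvents in the conductor-like model the barrier differs by 0.2 kcal/mol, which counts as about the same. By charge is meant the IAO charge. The labelled atoms are, as drawn, O4 and O7, the three chain carbons C2, C5 and C3 between them, and the acyl carbon C6, and at them O4-C6 forms, O7-C6 breaks, C2-C5 and C3-O7 rise to double bonds, and O4-C2 and C5-C3 drop to single bonds. The labelled atoms bear 0.13 e more charge, whatever its sign, at the transition state than at the reactant end of the path. In every 100 steps computed alike whose labelled atoms bear over 0.10 e more charge, signs aside, at the transition state, acetonitrile in the conductor-like model lowers the barrier in 62, raises it in 17 and leaves it about the same in 21: this step belongs to the 21 with about the same barrier; in SMD acetonitrile leaves this step's barrier about the same.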